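How high is the barrier of this step, and how far does that number differ from one level of theory to another?

Start with the groups on the reacting atoms in `[CH2:8]=[CH:6][CH:1]=[CH2:5].CCOC(=O)[C:4]#[C:9]C(F)(F)F>>CCOC(=O)[C:4]1=[C:9](C(F)(F)F)[CH2:5][CH:1]=[CH:6][CH2:8]1`. On the left, C8 and C5 are the methylene ends of an open chain, and C6 and C1 link them, each carrying one hydrogen. In the other molecule, C4 bears the ester group and C9 bears the trifluoromethyl group, and C4-C9 is drawn as a triple bond. Two bonds form: C8-C4 and C5-C9. C6-C1 rises to a double bond, while C8-C6 and C1-C5 drop to single bonds. On the right, C4-C9 is drawn as a double bond, and C4, C9, C5, C1, C6 and C8 make up a ring of six atoms.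

As drawn, from left to right, this step is a Diels-Alder reaction with an alkyne as the dienophile. Turning an acyl group about its bond to the alkyne carbon can give more than one saddle point, and only one of them is given here, so its barrier is not shown to be the lowest; in a check of twelve reactions of ester and ketone alkynes (b3lyp-d3bj with def2-svp, three starts each, one group turned) two or three were found, the next about as high as the lowest on ten.

At the saddle point the reacting atoms form a ring of six atoms. That structure and the minima on both sides were optimised at B3LYP-D3(BJ)/def2-SVP, and every other level here is a single point on those geometries. How high is the saddle point at the geometry's own level? What do the five other levels give for it?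

Unless something else is named, an energy here is an electronic energy at B3LYP-D3(BJ)/def2-SVP in the gas phase and a barrier is counted from the separated molecules. The calculation gives the step a barrier of 7.6 kcal/mol at B3LYP-D3(BJ)/def2-SVP in the gas phase, in electronic energy, above the separated molecules. One single point gives it a barrier of 10.9 kcal/mol at B3LYP-D3(BJ)/def2-TZVP//B3LYP-D3(BJ)/def2-SVP in the gas phase, in electronic energy, above the separated molecules. Beside that stands a barrier of 9.7 kcal/mol at M06-2X/6-31G(d)//B3LYP-D3(BJ)/def2-SVP in the gas phase, in electronic energy, above the separated molecules. Three levels remain. One has a barrier of 11.7 kcal/mol at ωB97X-D/def2-SVP//B3LYP-D3(BJ)/def2-SVP in the gas phase, in electronic energy, above the separated molecules. The next has a barrier of 13.1 kcal/mol at ωB97X-D/6-311+G(d,p)//B3LYP-D3(BJ)/def2-SVP in the gas phase, in electronic energy, above the separated molecules. The last has a barrier of 14.9 kcal/mol at ωB97X-D/def2-TZVP//B3LYP-D3(BJ)/def2-SVP in the gas phase, in electronic energy, above the separated molecules.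

And the other end of the path, the ring drawn on the right? The geometry's own level assigns the step a -74.8 kcal/mol reaction energy at B3LYP-D3(BJ)/def2-SVP in the gas phase, in electronic energy, between the separate, relaxed molecules of the two sides. The single points bring a -65.0 kcal/mol reaction energy at B3LYP-D3(BJ)/def2-TZVP//B3LYP-D3(BJ)/def2-SVP in the gas phase, in electronic energy, between the separate, relaxed molecules of the two sides and a -78.8 kcal/mol reaction energy at M06-2X/6-31G(d)//B3LYP-D3(BJ)/def2-SVP in the gas phase, in electronic energy, between the separate, relaxed molecules of the two sides. Then come a -81.0 kcal/mol reaction energy at ωB97X-D/def2-SVP//B3LYP-D3(BJ)/def2-SVP in the gas phase, in electronic energy, between the separate, relaxed molecules of the two sides and a -73.8 kcal/mol reaction energy at ωB97X-D/6-311+G(d,p)//B3LYP-D3(BJ)/def2-SVP in the gas phase, in electronic energy, between the separate, relaxed molecules of the two sides. Closing this set is a -71.4 kcal/mol reaction energy at ωB97X-D/def2-TZVP//B3LYP-D3(BJ)/def2-SVP in the gas phase, in electronic energy, between the separate, relaxed molecules of the two sides.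

Now return to the barrier and set each single point against the geometry's own level, taking the levels in the same order. In electronic energy in the gas phase, the change from B3LYP-D3(BJ)/def2-SVP to B3LYP-D3(BJ)/def2-TZVP//B3LYP-D3(BJ)/def2-SVP raises the barrier, counted from the separated molecules, by 3.3 kcal/mol. Next, in electronic energy in the gas phase, the change from B3LYP-D3(BJ)/def2-SVP to M06-2X/6-31G(d)//B3LYP-D3(BJ)/def2-SVP raises the barrier, counted from the separated molecules, by 2.1 kcal/mol. Then, in electronic energy in the gas phase, the change from B3LYP-D3(BJ)/def2-SVP to ωB97X-D/def2-SVP//B3LYP-D3(BJ)/def2-SVP raises the barrier, counted from the separated molecules, by 4.1 kcal/mol. For the next level, in electronic energy in the gas phase, the change from B3LYP-D3(BJ)/def2-SVP to ωB97X-D/6-311+G(d,p)//B3LYP-D3(BJ)/def2-SVP raises the barrier, counted from the separated molecules, by 5.5 kcal/mol. Finally, in electronic energy in the gas phase, the change from B3LYP-D3(BJ)/def2-SVP to ωB97X-D/def2-TZVP//B3LYP-D3(BJ)/def2-SVP raises the barrier, counted from the separated molecules, by 7.3 kcal/mol.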